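The forecaster could see the structures, the bonds that change, the level, the medium and what was asked; it could see no number of the calculation. The reaction, with labels on the reacting atoms, is `c1ccc([C:9](=[CH:4]/[CH:1]=[CH2:2])/[CH:3]=[CH:10]\[CH3:8])nc1>>c1ccc([C:9](/[CH:4]=[CH:1]\[CH3:2])=[CH:3]/[CH:10]=[CH2:8])nc1`.

On the left, a chain of seven carbons runs from the methylene end C2 through C1, C4, C9, C3 and C10 to the methyl carbon C8, and a pyridine ring sits on C9. The double bonds of the chain stand at C1-C2, C9-C4 and C10-C3. On the right, the former H8 sits on C2, which is now the methyl carbon, C8 is the methylene end, and the double bonds stand at C4-C1, C3-C9 and C8-C10. So H8-C8 breaks and H8-C2 forms. C1-C2, C9-C4 and C10-C3 each drop to a single bond, and C4-C1, C3-C9 and C8-C10 each rise to a double bond. As drawn, from left to right, this step is a [1,7]-sigmatropic hydrogen shift.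

The forecaster reasoned that the product had the constitution of the reactant, with the methyl and vinyl ends exchanging roles. It concluded that the shift would be degenerate in energy. The forecaster argued that a degenerate shift should have a symmetric, central transition state. The two partial bonds H8-C8 and H8-C2 were expected to be stretched beyond a normal bond and nearly equal in length. For the barrier, the forecaster judged that the partial breaking of a strong carbon-hydrogen bond would set the scale. A delocalised transition state should keep the barrier from climbing further, and the long span for the hydrogen to bridge should keep it from being much smaller.

The height of the barrier is the place to begin with the calculation. Throughout, barriers are counted from the reactant at its lowest located minimum; unless something else is named they are given in electronic energy with zero-point energy, in the gas phase, at M06-2X/def2-TZVP//B3LYP-D3(BJ)/def2-SVP. The calculation arrives at a barrier of 25.5 kcal/mol in electronic energy with zero-point energy above the reactant at its lowest located minimum at M06-2X/def2-TZVP//B3LYP-D3(BJ)/def2-SVP in the gas phase. The blind forecast of 24.0 kcal/mol for the barrier in electronic energy with zero-point energy above the reactant at its lowest located minimum at M06-2X/def2-TZVP//B3LYP-D3(BJ)/def2-SVP in the gas phase was 1.5 kcal/mol too low, which counts as a hit. Along the reaction coordinate, the path has a single stage.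

Next come the two bonds to the migrating atom. The path opens with H8-C8 measuring 1.11 Å at the reactant end of the path. The saddle point then has H8-C8 measuring 1.38 Å at the transition state. The forecast of 1.42 Å for H8-C8 was 0.04 Å too long, which counts as a hit. On the receiving side stands H8-C2 measuring 1.37 Å. The forecast of 1.42 Å for H8-C2 was 0.05 Å too long, which counts as a hit. The path closes with H8-C2 measuring 1.11 Å at the product end of the path.

How far each bond has come is a question of electron distribution as well as of distance. Here, bond orders are Wiberg bond orders in the IAO basis and charges are IAO charges, at B3LYP-D3(BJ)/def2-SVP. The optimised saddle point carries H8-C8 with a bond order of 0.45 at the transition state and H8-C2 with a bond order of 0.46. The chain shows C1-C2 with a bond order of 1.36, C9-C4 with a bond order of 1.36 and C10-C3 with a bond order of 1.47 for the bonds drawn double on the left. It shows C8-C10 with a bond order of 1.36, C3-C9 with a bond order of 1.35 and C4-C1 with a bond order of 1.47 for the bonds drawn double on the right.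

Among the charges, the departure carbon offers C8 with a charge of -0.39 e at the reactant end of the path beside C8 with a charge of -0.33 e at the transition state. The receiving carbon offers C2 with a charge of -0.28 e at the reactant end of the path beside C2 with a charge of -0.33 e at the transition state. The migrating atom itself has H8 with a charge of 0.14 e at the reactant end of the path beside H8 with a charge of 0.16 e at the transition state.

That leaves the position of the saddle point along the path. H8-C8 has covered 53% of the way to its product bond order, and H8-C2 has covered 49% of the way to its product bond order. At the transition state, H8-C8 and H8-C2 are about equally far along. On average the two forming and breaking bonds stand at 51% of their change in bond order at the transition state. The blind forecast that the transition state would be central holds: the transition state is central.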